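I start with the groups on the reacting atoms. The step as drawn: `COC(=O)[C@@:8]12C[C@@H](c3cccs3)[C@@H:7]([CH:2]=[CH:4]1)[O:1][C:3]2=O>>COC(=O)[C:8]1=[CH:4][CH:2]=[CH:7][C@H](c2cccs2)C1.O=[C:3]=[O:1]`. C8 carries the ester group and is bonded to C3, C4 and a ring methylene. C7 carries O1 and C2. The carbon next to C7 carries a thiophene ring. C3 is a carbonyl carbon, bonded to O1 and C8. The carbocycle has six ring atoms.

As drawn, from left to right, this step is a retro-Diels-Alder loss of carbon dioxide from the bicyclic adduct of a 2-pyrone and an alkene.

I commit to the bonds. C8-C3 breaks and C7-O1 breaks. C3 leaves with O1 as carbon dioxide. C8-C4 rises to a double bond, C2-C7 rises to a double bond, and C4-C2 drops to a single bond. O1-C3 rises to a double bond.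

Now the energy, from the structures alone. The forecaster reasoned that the departing carbon dioxide and the ester on C8 would ease the barrier. The forecaster argued that the new carbon-oxygen pi bond and the conjugation of diene and ester would pay for the two broken sigma bonds. It expected the step to release energy.

I fix my convention: energies are given in electronic energy at ωB97M-V/def2-TZVP//B3LYP-D3(BJ)/def2-SVP in the gas phase, unless something else is named, and a barrier is counted from the reactant at its lowest located minimum. For the saddle point, the calculation gives a barrier in electronic energy above the reactant at its lowest located minimum at ωB97M-V/def2-TZVP//B3LYP-D3(BJ)/def2-SVP in the gas phase that comes to 36.0 kcal/mol. The blind forecast of 29.0 kcal/mol for the barrier in electronic energy above the reactant at its lowest located minimum at ωB97M-V/def2-TZVP//B3LYP-D3(BJ)/def2-SVP in the gas phase was 7.0 kcal/mol too low.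

I go on to the next kind of energy. With zero-point energy I have a barrier in electronic energy with zero-point energy above the reactant at its lowest located minimum at ωB97M-V/def2-TZVP//B3LYP-D3(BJ)/def2-SVP in the gas phase that comes to 33.6 kcal/mol. The enthalpy of activation is the enthalpy of the saddle point minus that of the reactant, with vibrational and thermal terms included. Enthalpy brings a barrier in enthalpy above the reactant at its lowest located minimum at ωB97M-V/def2-TZVP//B3LYP-D3(BJ)/def2-SVP in the gas phase that comes to 34.0 kcal/mol. Free energy shows a barrier in free energy (harmonic, 1 atm) above the reactant at its lowest located minimum at ωB97M-V/def2-TZVP//B3LYP-D3(BJ)/def2-SVP in the gas phase that comes to 33.0 kcal/mol. With the low modes treated after Grimme, I read a barrier in free energy (low modes after Grimme, 1 atm) above the reactant at its lowest located minimum at ωB97M-V/def2-TZVP//B3LYP-D3(BJ)/def2-SVP in the gas phase that comes to 33.1 kcal/mol. I move the standard state and find a barrier in free energy (harmonic, 1 M) above the reactant at its lowest located minimum at ωB97M-V/def2-TZVP//B3LYP-D3(BJ)/def2-SVP in the gas phase that comes to 33.0 kcal/mol. The Grimme treatment in that state leaves me with a barrier in free energy (low modes after Grimme, 1 M) above the reactant at its lowest located minimum at ωB97M-V/def2-TZVP//B3LYP-D3(BJ)/def2-SVP in the gas phase that comes to 33.1 kcal/mol.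

Now I keep the geometries and swap the method. The barrier in electronic energy above the reactant at its lowest located minimum in the gas phase, always with the saddle point and the minima on both sides as optimised at B3LYP-D3(BJ)/def2-SVP, comes to 29.1 kcal/mol at B3LYP-D3(BJ)/def2-SVP, 26.8 kcal/mol at B3LYP-D3(BJ)/def2-TZVP, 34.3 kcal/mol at ωB97X-D/def2-TZVP and 36.0 kcal/mol at ωB97M-V/def2-TZVP. The basis comes next: set against B3LYP-D3(BJ)/def2-SVP, B3LYP-D3(BJ)/def2-TZVP//B3LYP-D3(BJ)/def2-SVP lowers the barrier, counted from the reactant at its lowest located minimum, by 2.3 kcal/mol, both in electronic energy in the gas phase. Then another functional: set against B3LYP-D3(BJ)/def2-SVP, ωB97X-D/def2-TZVP//B3LYP-D3(BJ)/def2-SVP raises the barrier, counted from the reactant at its lowest located minimum, by 5.2 kcal/mol, both in electronic energy in the gas phase.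

Last come the continuum models. Going from the gas phase to a conductor-like polarizable continuum model of acetonitrile at B3LYP-D3(BJ)/def2-SVP, in electronic energy, lowers the barrier, counted from the reactant at its lowest located minimum, by 1.6 kcal/mol, and going from the gas phase to the SMD (solvation model based on density) continuum model of acetonitrile at B3LYP-D3(BJ)/def2-SVP, in electronic energy, lowers the barrier, counted from the reactant at its lowest located minimum, by 1.3 kcal/mol. The second medium: going from the gas phase to a conductor-like polarizable continuum model of toluene at B3LYP-D3(BJ)/def2-SVP, in electronic energy, moves the barrier, counted from the reactant at its lowest located minimum, by 0.8 kcal/mol, which counts as about the same, and going from the gas phase to the SMD (solvation model based on density) continuum model of toluene at B3LYP-D3(BJ)/def2-SVP, in electronic energy, moves the barrier, counted from the reactant at its lowest located minimum, by 0.7 kcal/mol, which counts as about the same.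

Where does the step lead? The path ends with a -13.4 kcal/mol reaction energy in electronic energy between the minima at the two ends of the path at B3LYP-D3(BJ)/def2-SVP in the gas phase. I also find a -9.0 kcal/mol reaction energy in electronic energy between the minima at the two ends of the path at ωB97M-V/def2-TZVP//B3LYP-D3(BJ)/def2-SVP in the gas phase. I then reach a -5.6 kcal/mol reaction energy in electronic energy between the separate, relaxed molecules of the two sides at ωB97M-V/def2-TZVP//B3LYP-D3(BJ)/def2-SVP in the gas phase. The blind forecast of -14.0 kcal/mol for the reaction energy in electronic energy between the separate, relaxed molecules of the two sides at ωB97M-V/def2-TZVP//B3LYP-D3(BJ)/def2-SVP in the gas phase was 8.4 kcal/mol too low.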